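`C/[CH:1]=[CH:9]/N.N/[CH:5]=[N:7]\O`

Notes to self, starting from the drawn structures. C1 carries a methyl group and C9 an amino group, and these two carbons share a double bond. In the other molecule C5 carries an amino group and N7 a hydroxyl group, and C5 and N7 share a double bond too. The reaction as drawn: `C/[CH:1]=[CH:9]/N.N/[CH:5]=[N:7]\O>>C[C@H:1]1[C@H:5](N)[N:7](O)[C@@H:9]1N`. C1-C5 forms and C9-N7 forms. C9-C1 and C5-N7 each drop to a single bond. The drawn product holds a four-membered ring.

The forecaster reasoned that the amino group on C9 would push electron density onto C1 and make that carbon nucleophilic. The forecaster argued that N7 with its hydroxyl group would draw density from C5 and make that carbon electrophilic. Attack of C1 on C5 should then come ahead of the closure of N7 onto C9. The forecaster pictured positive charge on C9 and negative charge on N7 once C1-C5 had formed. That closure was expected to need no barrier of its own. The forecaster expected a single transition state and a path in two stages, with C9-N7 forming well after C1-C5. The forecaster judged the transition state to be central, with C1-C5 partly formed and C9-N7 still long. The forecaster thought the barrier would come from two neutral molecules building up charge separation and from lost conjugation in the first molecule.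

Now the path itself. Energies are given in electronic energy at B3LYP-D3(BJ)/def2-SVP in the gas phase, unless something else is named, and a barrier is counted from the complex of the two partners. The charges are IAO charges and the bond orders are of Wiberg's kind, in the IAO basis. Look at C1-C5 and C9-N7: at 26% of the stretch of the path in which the bonds change the electronic energy at B3LYP-D3(BJ)/def2-SVP in the gas phase is 55.9 kcal/mol above the complex of the two partners, with C1-C5 at 2.02 Å (bond order 0.30), C9-N7 at 2.38 Å (0.06).

Where does the transition state lie? The transition state lies at 34% of the stretch of the path in which the bonds change. In that structure, C1-C5 is further along than C9-N7 at the transition state. The blind forecast that the transition state would be central does not hold: judged by how far the bond changes have come, the transition state is early.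

How high is the saddle point? The calculation gives a barrier of 59.4 kcal/mol in electronic energy above the complex of the two partners at B3LYP-D3(BJ)/def2-SVP in the gas phase. Right beside it stands a barrier of 59.3 kcal/mol in electronic energy above the complex of the two partners at ωB97M-V/def2-TZVP//B3LYP-D3(BJ)/def2-SVP in the gas phase. The blind forecast of 27.0 kcal/mol for the barrier in electronic energy above the complex of the two partners at B3LYP-D3(BJ)/def2-SVP in the gas phase lies 32.4 kcal/mol under the calculated value.

And the sequence of the two new bonds? The blind forecast that C1-C5 would change before C9-N7 along the path has the numbers leaning in its favour: they put C1-C5 ahead, though not by enough on every measure for a firm call. As for the shape of the path, the forecast that the path would run in two stages does not hold: along the path the bonds change in one stage.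

Then C9-N7 is the bond to look at: at 98% of the stretch of the path in which the bonds change the electronic energy at B3LYP-D3(BJ)/def2-SVP in the gas phase is 20.1 kcal/mol above the complex of the two partners, with C1-C5 at 1.54 Å (bond order 0.95), C9-N7 at 1.76 Å (0.79). At 98% of that stretch the path is not yet at its end: the energy there lies 7.9 kcal/mol above the minimum at the product end of the path. The step comes with a reaction energy in electronic energy between the minima at the two ends of the path at B3LYP-D3(BJ)/def2-SVP in the gas phase that comes to 12.2 kcal/mol. For steps of this kind the more reliable ωB97M-V/def2-TZVP puts the reaction energy about 7 kcal/mol lower than B3LYP-D3(BJ)/def2-SVP does, which would make it about +5 kcal/mol for this step.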